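Two bonds concern me in `c1(CO/N=C2\C[C@H]([N:3](CCC[CH2:4][Br:7])[C@@H](c3ccccc3)[C@@H]2C(C)C)c2ccccc2)ccccc1>>c1(ccccc1)CO/N=C1\C[C@@H](c2ccccc2)[N+:3]2([C@@H](c3ccccc3)[C@@H]1C(C)C)[CH2:4]CCC2.[Br-:7]`: N3-C4 and C4-Br7. N3-C4 forms. C4-Br7 breaks. Nothing else on the drawing changes its connections. As drawn, the step is a displacement of bromide by an amine of the same chain, which closes a ring.

I look at the nitrogen. N3 sits in a six-membered ring and carries three carbons and no hydrogen. Both ring carbons bonded to N3 bear a phenyl group. The ring also holds an isopropyl group and an oxime ether, and neither stands on a reacting atom. Now the other partner. C4 is a methylene end, and it carries Br7. Three methylene groups link C4 to N3. Both atoms belong to one molecule, so a ring closes. The new ring in the product has five atoms. In the product N3 carries four carbons and a formal positive charge, and Br7 is a bromide ion.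

I have three questions. How long are the two bonds at the saddle point? What are their bond orders? How high is the barrier?

I begin with the breaking bond. The reactant has C4-Br7 measuring 1.95 Å at the path's reactant end. The transition state has lengths of 2.02 Å for N3-C4 and 2.54 Å for C4-Br7 in the transition structure. For comparison, the product has an N3-C4 length of 1.53 Å at the product end.

Now I turn to bonding, and I fix one convention: GFN2-xTB supplied the Wiberg bond orders. The transition state carries a bond order of 0.35 for N3-C4 at the transition state and a bond order of 0.52 for C4-Br7.

That leaves the energy. I commit to one convention here too: barriers start from the minimum on the reactant side, as gas-phase electronic energy, if nothing else is said. The neural network potential OrbMol v2 supplied energies and coordinates. The computation yields a 28.6 kcal/mol barrier. One question remains: where do the products lie? For the whole step I get a reaction energy of -1.7 kcal/mol between the two end minima, the products lying together as an ion pair. The barrier comes from one initial conformer. The potential aims to copy ωB97M-V with def2-TZVPD.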